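`CC[C:3](=O)[C@:7]1(C)[CH:8]=[CH:9][CH:1]=[CH:6]1`

Let us start with what we can draw on the board. C7 is a carbon of a five-membered ring, and it carries a methyl group and a propanoyl group, joined through the carbonyl carbon C3. C7 has no hydrogen, so it is the one saturated corner of the ring. Its neighbour C8 carries a hydrogen and stands in a double bond to C9, and C6, the neighbour on the other side, stands in a double bond to C1.

We write the step as `CC[C:3](=O)[C@:7]1(C)[CH:8]=[CH:9][CH:1]=[CH:6]1>>CC[C:3](=O)[C@H:8]1[C:7](C)=[CH:6][CH:1]=[CH:9]1`.

The step drawn here, read from left to right, is a [1,5]-sigmatropic shift of an acyl group around a cyclopentadiene ring.

Reading the two sides, we see that C3-C8 forms and C3-C7 breaks. In the ring, C7-C6 rises to a double bond and C9-C1 rises to a double bond. C8-C9 drops to a single bond, and C1-C6 drops to a single bond as well. C8 becomes the saturated corner and keeps its hydrogen, and the methyl group stays on C7, now a carbon of the diene.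

What should we expect from these structures alone? The forecaster pictured C3 as partly bonded to C7 and C8 at once, in one bridged transition state. The forecaster reasoned that the two bonds would be coupled in that structure. It concluded that the bonds should change together, with neither leading. The path should then run in one stage, with no intermediate. The forecaster expected a central transition state. The forecaster argued that the carbonyl group would let C3 accept electron density from the ring. It expected a barrier below the one that a plain alkyl group would meet.

Now we walk along the path from the reactant end. Unless something else is named, an energy here is an electronic energy at B3LYP-D3(BJ)/def2-SVP in the gas phase, and a barrier is counted from the minimum at the reactant end of the path. Bond orders are Wiberg bond orders in the IAO basis and charges are IAO charges.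

We turn to C3 and its two ring neighbours, C7 and C8. At 26% of the stretch of the path in which the bonds change the electronic energy at B3LYP-D3(BJ)/def2-SVP in the gas phase is 12.3 kcal/mol above the minimum at the reactant end of the path, with C3-C8 at 2.18 Å (bond order 0.11), C3-C7 at 1.71 Å (0.75).

Where does the transition state lie? The transition state lies at 50% of the stretch of the path in which the bonds change. The blind forecast that the transition state would be central holds: judged by how far the bond changes have come at the transition state, 50% on average (under 40% early, over 60% late), the transition state is central; the per cent of the stretch says where it lies on the way, which is another measure.

How high is the saddle point? The calculation gives a 26.1 kcal/mol barrier in electronic energy above the minimum at the reactant end of the path at ωB97M-V/def2-TZVP//B3LYP-D3(BJ)/def2-SVP in the gas phase. Beside it stands a 22.7 kcal/mol barrier in electronic energy above the minimum at the reactant end of the path at B3LYP-D3(BJ)/def2-SVP in the gas phase. The blind forecast of 22.0 kcal/mol for the barrier in electronic energy above the minimum at the reactant end of the path at B3LYP-D3(BJ)/def2-SVP in the gas phase lies 0.7 kcal/mol under the calculated value and counts as a hit.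

Do C3-C7 and C3-C8 change together, or one after the other? C3-C7 reaches half of its change at 46% of the stretch of the path in which the bonds change, and C3-C8 reaches half of its change at 55% of that stretch. At the transition state, C3-C7 is further along than C3-C8. Concerning the sequence, the blind forecast that the two bonds would change together along the path has the numbers leaning against it: they put C3-C7 ahead of C3-C8, though not by enough on every measure for a firm call.

We come back to C3, with C8 and C7 in view. At 98% of the stretch of the path in which the bonds change the electronic energy at B3LYP-D3(BJ)/def2-SVP in the gas phase is 4.7 kcal/mol above the minimum at the reactant end of the path, with C3-C8 at 1.57 Å (bond order 0.87), C3-C7 at 2.30 Å (0.06).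

The point at 98% of that stretch is not the path's end: its energy stands 8.6 kcal/mol above the minimum at the product end of the path. Across the whole path we have a reaction energy in electronic energy between the minima at the two ends of the path at B3LYP-D3(BJ)/def2-SVP in the gas phase that comes to -3.9 kcal/mol. The blind forecast that the path would run in one stage holds: along the path the bonds change in one stage.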